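In `C[C:1]1=[CH:9][CH2:2][S:5](=O)(=O)[CH2:3][CH:4]=[C:6]1C=O>>C/[C:1]([CH:9]=[CH2:2])=[C:6](\C=O)[CH:4]=[CH2:3].O=[S:5]=O`, the bonds that have to be broken are C2-S5 and C3-S5, and no two atoms apart in the reactant become bonded. As drawn, from left to right, this step is a cheletropic loss of sulfur dioxide from a 2,7-dihydrothiepine 1,1-dioxide to a hexa-1,3,5-triene whose middle double bond is cis along the chain. In the triene that forms, the chain runs cis through the middle double bond, so the two other groups on that bond, one of them a methyl group, stand cis to each other; whether the bond is labelled E or Z depends only on the priority ranks of its groups.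

What does the reactant hold? It is a seven-membered ring of six carbons and one sulfur. S5 stands between the methylene carbons C2 and C3 and carries two oxygens, each doubly bonded. From C2 the ring runs through C9, C1, C6 and C4 to C3. Its two double bonds are C9-C1 and C6-C4, and a single bond joins C1 to C6.

What sits at the reacting atoms? C1 carries a methyl group and C6 an aldehyde group. C9 and C4 each carry one hydrogen, and C2 and C3 carry two each.

What is new in the products? S5 departs with both its oxygens as sulfur dioxide. C2-C9, C1-C6 and C4-C3 each rise to a double bond, and C9-C1 and C6-C4 each drop to a single bond. C2 and C3 are now the methylene ends of an open chain.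

Electronic energies in the gas phase, barriers from the reactant at its lowest located minimum; both levels on geometries from B3LYP-D3(BJ)/def2-SVP.

20.8 kcal/mol at B3LYP/def2-SVP, 22.3 kcal/mol at B3LYP-D3(BJ)/def2-SVP: this step's barrier moves by +1.5 kcal/mol between the two. Of its class 109 steps are computed alike: for them that move has a median of +1.6 kcal/mol, and eight of ten lie between +0.8 kcal/mol and +1.8 kcal/mol: this step lies inside that span. What carries over to a next step computed alike is the barrier at B3LYP/def2-SVP plus the class's median, with an allowance of 0.8 kcal/mol, as an estimate of the barrier at B3LYP-D3(BJ)/def2-SVP: eight of ten or more of the counted steps lay inside. Left as it stands, this step's 20.8 kcal/mol at B3LYP/def2-SVP lies 1.5 kcal/mol from its barrier at B3LYP-D3(BJ)/def2-SVP; with the median added the sum reads 22.4 kcal/mol and misses by 0.1 kcal/mol: within the allowance. This step is not among the 109 steps counted. This step's barrier is better taken from ωB97M-V/def2-TZVP, which on the same geometries gives 39.5 kcal/mol.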